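On the reacting atoms of this step, `C=[C:1](/[N:6]=[CH:9]/N)[O:3]O>>C=[C:1]=[N:6][C@H:9](N)[O:3]O`, the drawing shows a hydroperoxy group at C1, bound through O3, next to a methylene end, and an amino group and one hydrogen at C9. What is called its class here: steps of two public data sets, computed anew, whose bonds form, break and change in order between the same elements and in the same pattern as this one's. The reactant `C=[C:1](/[N:6]=[CH:9]/N)[O:3]O` is an open chain with no ring: a methylene carbon doubly bound to C1, C1 singly bound to N6, N6 doubly bound to C9, and the amino nitrogen singly bound to C9 at the end of the chain. The hydroperoxy group forms a side branch on C1, which gives C1 three neighbours. N6 is an imine nitrogen that carries nothing beyond C1 and C9. Neither species has a formal charge, and both hold the same atoms. The C1-O3 bond breaks and the C9-O3 bond forms, so the hydroperoxy group passes from C1 to C9 in this step. The oxygen-oxygen bond stays as drawn, and the hydrogen and the amino group stay on C9. The C9-N6 bond drops to a single bond, and the C1-N6 bond rises to a double bond. At the saddle point the reacting atoms form a ring of four atoms. The product `C=[C:1]=[N:6][C@H:9](N)[O:3]O` is a ketenimine: C1 now bears two double bonds, one to the methylene carbon and one to N6. C9 is now a stereocentre, and it bears the hydroperoxy group through O3. Counted from the minimum at the reactant end of the path: electronic energies, gas phase, geometries from B3LYP-D3(BJ)/def2-SVP throughout. From B3LYP/def2-SVP to B3LYP-D3(BJ)/def2-SVP this step's barrier goes from 51.6 kcal/mol to 51.2 kcal/mol: by -0.4 kcal/mol. Over 72 steps of the class, computed alike, that change has a median of -0.7 kcal/mol; its middle eight tenths run from -1.3 kcal/mol to -0.2 kcal/mol: this step lies inside that span. The barrier at B3LYP/def2-SVP with the class's median added came within 0.6 kcal/mol of the barrier at B3LYP-D3(BJ)/def2-SVP in eight of ten or more of these steps: allow for as much on a next step of the class. For this step too the sum came within the allowance: 50.9 kcal/mol, 0.3 kcal/mol from its barrier at B3LYP-D3(BJ)/def2-SVP; without the median added the miss is 0.4 kcal/mol; this step is one of the 72 steps counted.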